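`c1ccc([C:8]([CH:6]=[CH2:4])=[CH2:9])cc1.N#C[C:1]#[CH:7]`

When the group on C8 of this diene changes, which other quantity moves along with the barrier?

I start from the phenyl member, as drawn: `c1ccc([C:8]([CH:6]=[CH2:4])=[CH2:9])cc1.N#C[C:1]#[CH:7]>>N#C[C:1]1=[CH:7][CH2:9][C:8](c2ccccc2)=[CH:6][CH2:4]1`. I read the labels one at a time. The diene chain runs C4, C6, C8, C9. The partner is `[CH:7]#[C:1]C#N`, and it stays the same in all four members. Its two alkyne carbons are C1 and C7, and C1 carries the cyano group. Two bonds form: C4-C1 and C9-C7. Nothing leaves either molecule. C6-C8 rises to a double bond. C4-C6 drops to a single bond, and C8-C9 drops to a single bond too. C1-C7 is drawn triple on the left and double on the right. At the transition state the reacting atoms form a ring of six atoms: C1, C7, C9, C8, C6, C4. I commit to that frame for every member.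

Now the difference. I look at what is bonded to C8. In the phenyl member it is a ring carbon. Next I draw `[CH2:4]=[CH:6][C:8](=[CH2:9])[Si](C)(C)C`, the trimethylsilyl member. Here a silicon atom sits on C8, and it carries three methyl groups. Then `[CH2:4]=[CH:6][C:8](=[CH2:9])OC(C)=O`, the acetoxy member. Here an oxygen atom sits on C8, and that oxygen is bonded to a carbonyl carbon. Then `[CH2:4]=[CH:6][C:8](=[CH2:9])C(C)(C)C`, the tert-butyl member. Here a carbon atom sits on C8, and it carries three methyl groups.

I sort them by the atom attached to C8. Phenyl and tert-butyl attach through carbon. Trimethylsilyl attaches through silicon. Acetoxy attaches through oxygen. The place of the group is identical throughout. C8 is itself a reacting atom, with bonds to C6 and C9. C9 takes one of the new bonds. C4 takes the other, and it sits two bonds away from C8. In each product, C8 stands opposite C1 in the six-membered ring.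

That leaves four open questions. How high is each barrier? What does each reaction release? How do the two new bonds compare at the saddle point? How far have they come?

I need energies for the first two. Here the level is ωB97M-V/def2-TZVP//B3LYP-D3(BJ)/def2-SVP in the gas phase, energies are told in electronic energy and a barrier is measured from the separated molecules, save where something else is named.

I take the barriers for the whole series in one go. In rising order of the barrier in electronic energy above the separated molecules at ωB97M-V/def2-TZVP//B3LYP-D3(BJ)/def2-SVP in the gas phase: the tert-butyl member, 17.6 kcal/mol, and the trimethylsilyl member, 18.0 kcal/mol, and the acetoxy member, 18.5 kcal/mol, and the phenyl member, 18.5 kcal/mol, about the same. Across the series the calculation finds a range of 0.9 kcal/mol between the lowest and the highest value of the barrier in electronic energy above the separated molecules at ωB97M-V/def2-TZVP//B3LYP-D3(BJ)/def2-SVP in the gas phase in the series.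

I turn to the second quantity and keep to it alone. The reaction energy compares the two sides of each drawn equation. For the first member I note a reaction energy for the phenyl member of -69.3 kcal/mol in electronic energy between the separate, relaxed molecules of the two sides at ωB97M-V/def2-TZVP//B3LYP-D3(BJ)/def2-SVP in the gas phase. Beside it I put a reaction energy for the trimethylsilyl member of -70.0 kcal/mol in electronic energy between the separate, relaxed molecules of the two sides at ωB97M-V/def2-TZVP//B3LYP-D3(BJ)/def2-SVP in the gas phase. The third entry is a reaction energy for the acetoxy member of -70.1 kcal/mol in electronic energy between the separate, relaxed molecules of the two sides at ωB97M-V/def2-TZVP//B3LYP-D3(BJ)/def2-SVP in the gas phase. The fourth entry is a reaction energy for the tert-butyl member of -70.7 kcal/mol in electronic energy between the separate, relaxed molecules of the two sides at ωB97M-V/def2-TZVP//B3LYP-D3(BJ)/def2-SVP in the gas phase.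

Next I go to the saddle point itself. C9 is bonded to C8, and C4 is bonded to C6. C7 carries a hydrogen, and C1 carries the cyano group. The two new bonds join different kinds of atoms, so I treat them apart. Bond orders are Wiberg bond orders in the IAO basis, at B3LYP-D3(BJ)/def2-SVP.

Which of the two distances is the tighter one, and which bond has come further? I go through the members in turn. C9-C7 at the transition state of the phenyl member, 2.08 Å, is shorter than C4-C1, 2.65 Å, and at the transition state of the phenyl member, C4-C1 is less advanced than C9-C7. Turning to silicon on C8, C4-C1 at the transition state of the trimethylsilyl member, 2.55 Å, is longer than C9-C7, 2.11 Å, and at the transition state of the trimethylsilyl member, C4-C1 is less advanced than C9-C7. With oxygen on C8, C4-C1 at the transition state of the acetoxy member, 2.59 Å, is longer than C9-C7, 2.06 Å, and C9-C7 is further along than C4-C1 at the transition state of the acetoxy member. The remaining member gives the same pair of questions its own answer: C9-C7 at the transition state of the tert-butyl member, 2.13 Å, is shorter than C4-C1, 2.58 Å, and at the transition state of the tert-butyl member, C4-C1 is less advanced than C9-C7.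

How evenly do the two bonds change in each member? The calculation assigns a synchronicity of 0.58 at the transition state of the phenyl member and a synchronicity of 0.67 at the transition state of the trimethylsilyl member. Beside these I set a synchronicity of 0.63 at the transition state of the acetoxy member and a synchronicity of 0.67 at the transition state of the tert-butyl member.

One quantity remains. How far have the new bonds come, taken as a pair? On average the two forming bonds stand at 27% of their change in bond order at the transition state of the phenyl member. On average the two forming bonds stand at 27% of their change in bond order at the transition state of the trimethylsilyl member. On average the two forming bonds stand at 29% of their change in bond order at the transition state of the acetoxy member. On average the two forming bonds stand at 26% of their change in bond order at the transition state of the tert-butyl member.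

Where does each saddle point stand on its path? The transition state is early in all four members.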